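At the reactant end of the path lie two molecules. One is a saturated six-membered ring that holds a single sulfur atom, `C1CCSCC1`. The other is a methyl ester with bromine on the methylene carbon next to the carbonyl group, `COC(=O)CBr`. With labels on the reacting atoms, the whole change is drawn as `C1CC[S:8]CC1.COC(=O)[CH2:3][Br:1]>>COC(=O)[CH2:3][S+:8]1CCCCC1.[Br-:1]`. As drawn, from left to right, this step is a bimolecular alkylation of a sulfide by an alkyl halide to a sulfonium salt.

Start with the atoms that carry the labels. The sulfur of the ring is S8, and its two neighbours are ring carbons. The methylene carbon is C3; it holds two hydrogens, the carbonyl carbon of the ester group and Br1. The methoxy end of the ester stays as drawn on both sides, and so does every carbon of the ring. Reading across the arrow, S8-C3 forms and C3-Br1 breaks, and these are the only two bonds that change. On the right, S8 has three carbon neighbours and a positive formal charge, and Br1 stands alone as an anion. C3 has four neighbours on each side, with S8 taking the place of Br1. The two formal charges on the right cancel, so both sides of the arrow are neutral overall.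

The drawing gives atoms and connections and stops there; distances and heights belong to the calculation. Two distances carry the story from here: the one between S8 and C3, and the one between C3 and Br1. In the calculation, the level is B3LYP-D3(BJ)/ma-def2-SVP (with p functions on hydrogen) in a conductor-like polarizable continuum model of acetonitrile and the energies are given in electronic energy, unless something else is named; a barrier is counted from the complex of the two partners; the geometries were optimised in that medium too. Within it, by bond order is meant the Wiberg bond order in the IAO basis, by charge the IAO charge.

How long are S8-C3 and C3-Br1 at the opening of the stretch in which the bonds change? 1% into the stretch of the path in which the bonds change, the electronic energy at B3LYP-D3(BJ)/ma-def2-SVP (with p functions on hydrogen) in a conductor-like polarizable continuum model of acetonitrile stands at 3.2 kcal/mol above the complex of the two partners; S8-C3 is 2.91 Å long (bond order 0.05), C3-Br1 is 2.03 Å long (0.89).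

Where does the transition state lie? The transition state comes at 47% of the stretch of the path in which the bonds change. The two forming and breaking bonds have made 47% of their change in bond order at the transition state, on average: by that measure (under 40% early, over 60% late) it is central; where it lies on the way, in per cent of the stretch, is another measure. The path runs in one stage.

How high does that transition state stand? The calculation finds a barrier of 11.8 kcal/mol in electronic energy above the complex of the two partners at B3LYP-D3(BJ)/ma-def2-SVP (with p functions on hydrogen) in a conductor-like polarizable continuum model of acetonitrile. Beside it stands a barrier of 18.7 kcal/mol in electronic energy above the complex of the two partners at ωB97M-V/def2-TZVP//B3LYP-D3(BJ)/ma-def2-SVP (with p functions on hydrogen) in a conductor-like polarizable continuum model of acetonitrile.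

How long are S8-C3 and C3-Br1 a short step beyond the transition state? 49% into the stretch of the path in which the bonds change, the electronic energy at B3LYP-D3(BJ)/ma-def2-SVP (with p functions on hydrogen) in a conductor-like polarizable continuum model of acetonitrile stands at 11.8 kcal/mol above the complex of the two partners; S8-C3 is 2.44 Å long (bond order 0.41), C3-Br1 is 2.50 Å long (0.43).

The point at 49% of that stretch is not the path's end: its energy stands 19.1 kcal/mol above the minimum at the product end of the path. The calculation has a -7.3 kcal/mol reaction energy in electronic energy between the minima at the two ends of the path at B3LYP-D3(BJ)/ma-def2-SVP (with p functions on hydrogen) in a conductor-like polarizable continuum model of acetonitrile.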